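Here is the step on the board, so read it slowly: `CC(=O)N(C)[C:3]1=[CH:6][CH:1]=[CH:5][C@H:7]1[SiH:4](C)C>>CC(=O)N(C)[C@:3]1([SiH:4](C)C)[CH:6]=[CH:1][CH:5]=[CH:7]1`.

Seeing these structures, the forecaster thought that silicon was a large and polarizable atom with a long, weak bond to carbon. It reasoned that the silicon could bridge two ring carbons in a three-centre transition state.

What do you see drawn? The ring has five carbons. C7 is its saturated carbon and bears a hydrogen and Si4, and Si4 in turn bears two methyl groups and a hydrogen. C3 is bonded to C7 and bears the nitrogen of an acetamide group, and that nitrogen also carries a methyl group. Which bonds must change? Si4-C7 breaks and Si4-C3 forms. In the ring, C3-C6 drops to a single bond and C1-C5 drops to a single bond, while C7-C5 rises to a double bond and C6-C1 rises to a double bond. The step drawn here, read from left to right, is a [1,5]-sigmatropic shift of a silyl group around a cyclopentadiene ring.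

What would someone holding only these drawings say about the height of the barrier? The forecaster reasoned that the lone pair on nitrogen was conjugated with the diene in the reactant. It thought that this conjugation would be lost once C3 became a saturated quaternary centre. The forecaster concluded that the barrier should sit somewhat above that of a silyl ring without the nitrogen.

And the geometry? The forecaster pictured the silicon roughly equidistant from C3 and C7. It expected the partial bond to C3 to be a little shorter than the one to C7. The forecaster judged that the transition state would still be central.

Now for the calculation. How high is the climb? What follows is electronic energy at ωB97M-V/def2-TZVP on geometries from B3LYP-D3(BJ)/def2-SVP in the gas phase wherever nothing else is named, with each barrier counted from the reactant at its lowest located minimum. On the geometries optimised at B3LYP-D3(BJ)/def2-SVP, the saddle point's and those of the minima on both sides, the barrier in electronic energy above the reactant at its lowest located minimum in the gas phase comes to 17.1 kcal/mol at B3LYP-D3(BJ)/def2-SVP, 17.4 kcal/mol at B3LYP-D3(BJ)/6-31G(d), 15.2 kcal/mol at PBE0-D3(BJ)/def2-SVP, 18.1 kcal/mol at ωB97X-D/6-311+G(d,p) and 15.3 kcal/mol at ωB97M-V/def2-TZVP. The blind forecast of 17.0 kcal/mol for the barrier in electronic energy above the reactant at its lowest located minimum at ωB97M-V/def2-TZVP//B3LYP-D3(BJ)/def2-SVP in the gas phase was 1.7 kcal/mol too high, which counts as a hit.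

Does a surrounding continuum change that height? Going from the gas phase to the SMD (solvation model based on density) continuum model of acetonitrile at B3LYP-D3(BJ)/def2-SVP, in electronic energy, moves the barrier, counted from the reactant at its lowest located minimum, by 0.7 kcal/mol, which counts as about the same. In the second case, going from the gas phase to the SMD (solvation model based on density) continuum model of toluene at B3LYP-D3(BJ)/def2-SVP, in electronic energy, moves the barrier, counted from the reactant at its lowest located minimum, by 0.6 kcal/mol, which counts as about the same.

Turn next to the bond that has to go. The optimised reactant has Si4-C7 measuring 1.94 Å at the reactant end of the path. Walk along the path and you meet Si4-C7 measuring 2.30 Å at the transition state. The forecast of 2.30 Å for Si4-C7 was exactly right, which counts as a hit.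

What about the bond being made? The optimised product has Si4-C3 measuring 2.00 Å at the product end of the path. Step back along the path and you meet Si4-C3 measuring 2.19 Å at the transition state. The forecast of 2.25 Å for Si4-C3 was 0.06 Å too long, which counts as a hit.

How far have the bonds come, and what do the charges do? By bond order is meant the Wiberg bond order in the IAO basis, by charge the IAO charge, at B3LYP-D3(BJ)/def2-SVP. The calculation gives an Si4-C3 bond order of 0.43 at the transition state and an Si4-C7 bond order of 0.30. Around the ring you find a C7-C5 bond order of 1.43 and a C6-C1 bond order of 1.51. Elsewhere in the ring stand a C3-C6 bond order of 1.24 and a C1-C5 bond order of 1.37.

For silicon you read a charge of 0.98 e on Si4 at the reactant end of the path and a charge of 0.98 e on Si4 at the transition state. On the carbon it leaves you read a charge of -0.36 e on C7 at the reactant end of the path and a charge of -0.22 e on C7 at the transition state. On the carbon it reaches you read a charge of 0.08 e on C3 at the reactant end of the path and a charge of -0.02 e on C3 at the transition state.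

And the shape of the path? Along the path the bonds change in one stage. Along the path Si4-C7 and Si4-C3 change together, and you also get a synchronicity of 0.96 at the transition state.

Where, then, does the transition state stand? Si4-C7 has covered 63% of the way to its product bond order at the transition state, and Si4-C3 has covered 58% of the way to its product bond order. On average the two forming and breaking bonds stand at 61% of their change in bond order. The blind forecast that the transition state would be central does not hold: the transition state is late.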